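`F[C:1]([CH:9]=[CH2:2])=[CH2:3].CSC1=CC(=O)[CH:4]=[CH:8]C1=O`

The ring to look at holds six reacting atoms at the saddle point, C2, C9, C1, C3, C8 and C4, and the reaction that brings them into it is `F[C:1]([CH:9]=[CH2:2])=[CH2:3].CSC1=CC(=O)[CH:4]=[CH:8]C1=O>>CSC1=CC(=O)[C@H:4]2[CH2:2][CH:9]=[C:1](F)[CH2:3][C@H:8]2C1=O`. As drawn, from left to right, this step is a Diels-Alder reaction. What has to be known before any energy can mean anything? To begin with, what the structures demand. C1 carries the fluorine, C2 and C3 are the methylene ends of the diene, and C4 and C8 are the two carbons of the ring double bond that reacts. That same ring also carries two carbonyl groups and a methylthio group. Two bonds form, C2-C4 and C3-C8. C4-C8 drops to a single bond. C2-C9 and C1-C3 each drop to a single bond too, and C9-C1 rises to a double bond. The saddle point is endo: the rest of the ring that holds C4 and C8 points towards the diene's two inner carbons, C9 and C1.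

Where do the structures come from? The saddle point and the minima on both sides were optimised at B3LYP-D3(BJ)/def2-SVP, and every other level in this text is a single point on those structures. Two questions stay open. How high is the barrier at the level that supplied the structures? And how far does that number differ at each other level, with the reaction energy beside it?

What follows is electronic energy at B3LYP-D3(BJ)/def2-SVP in the gas phase, with each barrier counted from the separated molecules, wherever nothing else is named. The step carries an 8.0 kcal/mol barrier in electronic energy above the separated molecules at B3LYP-D3(BJ)/def2-SVP in the gas phase. Between its two sides stands a -43.0 kcal/mol reaction energy in electronic energy between the separate, relaxed molecules of the two sides at B3LYP-D3(BJ)/def2-SVP in the gas phase.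

Is that barrier tied to its level? A sceptic has to ask at each level in turn. Three of the remaining levels share a basis set, and they come one after another.

The first of them assigns the step an 8.8 kcal/mol barrier in electronic energy above the separated molecules at PBE0-D3(BJ)/def2-TZVP//B3LYP-D3(BJ)/def2-SVP in the gas phase. For the two sides it has a -47.0 kcal/mol reaction energy in electronic energy between the separate, relaxed molecules of the two sides at PBE0-D3(BJ)/def2-TZVP//B3LYP-D3(BJ)/def2-SVP in the gas phase. What is the shift? From B3LYP-D3(BJ)/def2-SVP to PBE0-D3(BJ)/def2-TZVP//B3LYP-D3(BJ)/def2-SVP the barrier, counted from the separated molecules, moves by 0.8 kcal/mol: the two values count as about the same; both barriers are in electronic energy in the gas phase.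

The next brings a 14.3 kcal/mol barrier in electronic energy above the separated molecules at M06-2X/def2-TZVP//B3LYP-D3(BJ)/def2-SVP in the gas phase. Its figure for the two sides is a -42.0 kcal/mol reaction energy in electronic energy between the separate, relaxed molecules of the two sides at M06-2X/def2-TZVP//B3LYP-D3(BJ)/def2-SVP in the gas phase. And the shift here? From B3LYP-D3(BJ)/def2-SVP to M06-2X/def2-TZVP//B3LYP-D3(BJ)/def2-SVP the barrier, counted from the separated molecules, rises by 6.3 kcal/mol; both barriers are in electronic energy in the gas phase.

The third of the set assigns a 14.7 kcal/mol barrier in electronic energy above the separated molecules at ωB97M-V/def2-TZVP//B3LYP-D3(BJ)/def2-SVP in the gas phase. Beside it stands a -44.6 kcal/mol reaction energy in electronic energy between the separate, relaxed molecules of the two sides at ωB97M-V/def2-TZVP//B3LYP-D3(BJ)/def2-SVP in the gas phase. The same question applies once again. From B3LYP-D3(BJ)/def2-SVP to ωB97M-V/def2-TZVP//B3LYP-D3(BJ)/def2-SVP the barrier, counted from the separated molecules, rises by 6.7 kcal/mol; both barriers are in electronic energy in the gas phase.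

One level remains, and it keeps the basis set of the level that supplied the structures. It assigns a 12.4 kcal/mol barrier in electronic energy above the separated molecules at ωB97X-D/def2-SVP//B3LYP-D3(BJ)/def2-SVP in the gas phase. For the two sides it has a -51.9 kcal/mol reaction energy in electronic energy between the separate, relaxed molecules of the two sides at ωB97X-D/def2-SVP//B3LYP-D3(BJ)/def2-SVP in the gas phase. What is left to ask is its shift. From B3LYP-D3(BJ)/def2-SVP to ωB97X-D/def2-SVP//B3LYP-D3(BJ)/def2-SVP the barrier, counted from the separated molecules, rises by 4.4 kcal/mol; both barriers are in electronic energy in the gas phase.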